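A: The forecaster's first thought went to this drawing: `c1cc(-c2ccoc2)[n:1][c:6]([N:8]=[N+:5]=[N-:3])c1>>c1cc(-c2ccoc2)[n:1]2[n:3][n:5][n:8][c:6]2c1`. The step drawn here, read from left to right, is an azide-tetrazole ring closure.

B: Which atoms matter in it?

A: N1 is the ring nitrogen, and it is bonded to C6. C6 carries the azide chain through N8, and the chain runs on through N5 to its end at N3. The neighbouring ring carbon on the other side of N1 bears the furan ring. The product has a five-membered ring of four nitrogens and one carbon, fused to the six-membered ring. N1-N3 is the new bond.

B: And how did the forecaster picture the closure?

A: The forecaster reasoned that N3 would swing onto N1. It expected the lone pair on N1 to attack N3. It assumed that the azide would first have to turn toward N1.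

B: What cost did it have in mind?

A: The forecaster argued that the azide would have to bend from its nearly linear shape, and that the bend at N5 would be the main cost. The forecaster thought that the furan ring would donate weakly into the six-membered ring. It expected that donation to lower the barrier a little. It judged that the furan ring would leave the approach open.

B: And the look of the transition state?

A: The forecaster reasoned that the new ring would give a strong pull, and that the transition state should sit midway along the path. It expected N1-N3 to be still long there, beyond a full single bond yet inside a van der Waals contact. The forecaster concluded that the turn and the bend would make up the barrier.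

B: Now the calculation. What kind of point is the saddle?

A: The optimised saddle point has a single imaginary frequency of 274i cm-1. The path has a single stage.

B: And the contact between N1 and N3 there?

A: The structure has N1-N3 at 2.00 Å at the transition state; the forecast of 2.05 Å for N1-N3 was 0.05 Å too long, which counts as a hit. The path closes on N1-N3 at 1.35 Å at the product end of the path.

B: Where does the charge sit along the way?

A: One convention comes with the answer: by bond order is meant the Wiberg bond order in the IAO basis, by charge the IAO charge, at B3LYP-D3(BJ)/def2-SVP. The calculation has N1 with a charge of -0.34 e at the reactant end of the path and N1 with a charge of -0.20 e at the transition state. For the azide end it has N3 with a charge of -0.14 e at the reactant end of the path and N3 with a charge of -0.09 e at the transition state.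

B: And the bonds that are changing?

A: The saddle point carries N1-N3 with a bond order of 0.44, C6-N8 with a bond order of 1.16 and N5-N3 with a bond order of 2.08. N1-N3 has covered 36% of the way to its product bond order. The blind forecast that the transition state would be central does not hold: this is an early transition state.

B: How high is the climb, and what does the step give overall?

A: The footing comes ahead of the energies: unless something else is named, an energy here is a free energy (low modes after Grimme, 1 M) at ωB97M-V/def2-TZVP on geometries from B3LYP-D3(BJ)/def2-SVP in the gas phase, and a barrier is counted from the reactant at its lowest located minimum. The step as a whole comes out with a reaction energy of -2.5 kcal/mol in free energy (low modes after Grimme, 1 M) between the separate, relaxed molecules of the two sides at ωB97M-V/def2-TZVP//B3LYP-D3(BJ)/def2-SVP in the gas phase.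

B: Does the surrounding medium move the climb?

A: Going from the gas phase to a conductor-like polarizable continuum model of toluene at B3LYP-D3(BJ)/def2-SVP, in electronic energy, moves the barrier, counted from the reactant at its lowest located minimum, by 0.4 kcal/mol, which counts as about the same. Going from the gas phase to the SMD (solvation model based on density) continuum model of toluene at B3LYP-D3(BJ)/def2-SVP, in electronic energy, lowers the barrier, counted from the reactant at its lowest located minimum, by 1.1 kcal/mol. Going from the gas phase to a conductor-like polarizable continuum model of acetonitrile at B3LYP-D3(BJ)/def2-SVP, in electronic energy, moves the barrier, counted from the reactant at its lowest located minimum, by 0.9 kcal/mol, which counts as about the same. Going from the gas phase to the SMD (solvation model based on density) continuum model of acetonitrile at B3LYP-D3(BJ)/def2-SVP, in electronic energy, lowers the barrier, counted from the reactant at its lowest located minimum, by 1.7 kcal/mol.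

B: And the barrier itself across the levels?

A: On the geometries optimised at B3LYP-D3(BJ)/def2-SVP, the saddle point's and those of the minima on both sides, the barrier in free energy (low modes after Grimme, 1 M) above the reactant at its lowest located minimum in the gas phase comes to 19.9 kcal/mol at B3LYP-D3(BJ)/def2-SVP, 19.7 kcal/mol at B3LYP-D3(BJ)/def2-TZVP, 20.7 kcal/mol at M06-2X/6-31G(d), 20.5 kcal/mol at ωB97X-D/6-311+G(d,p) and 19.7 kcal/mol at ωB97M-V/def2-TZVP. The blind forecast of 18.5 kcal/mol for the barrier in free energy (low modes after Grimme, 1 M) above the reactant at its lowest located minimum at ωB97M-V/def2-TZVP//B3LYP-D3(BJ)/def2-SVP in the gas phase was 1.2 kcal/mol too low, which counts as a hit.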